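What sits on the atoms that will react? The molecule `CC[C:9]#[N+:5][CH2-:1]` has an ethyl group on C9, and C9 is triple-bonded to N5. C1, the other neighbour of N5, is a bare methylene end: it carries two hydrogens and a formal negative charge, while N5 has a formal positive charge. The molecule `CC[CH:6]=[C:3](C)C` has a double bond between C6 and C3. C6 holds an ethyl group and one hydrogen; C3 holds two methyl groups and no hydrogen. So C3 is the methyl-bearing carbon of the path names below, C9 is the substituted carbon and C1 the unsubstituted one.

Which bonds can form? C1 and C9 are the two ends that can take up the alkene carbons, and each alkene carbon can go to either end. On the methyl-bearing carbon at substituted carbon path, C9-C3 and C1-C6 form: `CC[C:9]#[N+:5][CH2-:1].CC[CH:6]=[C:3](C)C>>CC[C:9]1=[N:5][CH2:1][C@@H:6](CC)[C:3]1(C)C`. On the methyl-bearing carbon at unsubstituted carbon path, C9-C6 and C1-C3 form: `CC[C:9]#[N+:5][CH2-:1].CC[CH:6]=[C:3](C)C>>CC[C:9]1=[N:5][CH2:1][C:3](C)(C)[C@H:6]1CC`. On each path C3-C6 drops to a single bond. Each product, `CCC1=NC[C@@H](CC)C1(C)C` and `CCC1=NCC(C)(C)[C@H]1CC`, holds a five-membered ring with a carbon-nitrogen double bond.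

Which pairing would one pick from the structures alone? The forecaster reasoned that the filled orbital of the alkene would meet the empty orbital of the other molecule. It reasoned that the empty orbital would have its larger lobe at C9. It reasoned that the filled orbital would have its larger lobe at C6 because alkyl groups would push density toward the far end. The forecaster thought that C9 should pair with C6 and C1 with C3. The forecaster argued that C3 with its two methyl groups would also be better placed beside bare C1 than beside C9 with its ethyl group. The forecaster expected that the methyl-bearing carbon at unsubstituted carbon path would have the lower barrier.

What follows is electronic energy at ωB97M-V/def2-TZVP on geometries from B3LYP-D3(BJ)/def2-SVP in the gas phase, with each barrier counted from the separated molecules, wherever nothing else is named. The blind forecast that the methyl-bearing carbon at unsubstituted carbon path would have the lower barrier does not hold: the barrier in electronic energy above the separated molecules at ωB97M-V/def2-TZVP//B3LYP-D3(BJ)/def2-SVP in the gas phase on the methyl-bearing carbon at unsubstituted carbon path, 10.3 kcal/mol, and that on the methyl-bearing carbon at substituted carbon path, 9.6 kcal/mol, are about the same.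

How wide is the gap between the two? Set side by side, the barrier in electronic energy above the separated molecules at ωB97M-V/def2-TZVP//B3LYP-D3(BJ)/def2-SVP in the gas phase of the methyl-bearing carbon at substituted carbon path and that of the methyl-bearing carbon at unsubstituted carbon path lie 0.7 kcal/mol apart, which counts as about the same. The methyl-bearing carbon at substituted carbon path and the methyl-bearing carbon at unsubstituted carbon path lie too close to name a winner.

What do the two transition states look like? Bond orders are Wiberg bond orders in the IAO basis and charges are IAO charges, at B3LYP-D3(BJ)/def2-SVP. The transition state is early in both paths. Of the two new bonds on each path, C1-C6 and C9-C3 are about equally far along at the transition state of the methyl-bearing carbon at substituted carbon path, and C9-C6 and C1-C3 are about equally far along at the transition state of the methyl-bearing carbon at unsubstituted carbon path. Beyond these bonds, the two paths are about the same in the mean share of their change in bond order that the two forming bonds have made, the charge on C9, the charge on C1 and the synchronicity, all at the transition state.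

What do the alkene carbons carry at these saddle points? These are the atoms that change partners between the paths: C3 bonds to C9 on one path and to C1 on the other, and C6 does the reverse. The calculation has C3 with a charge of 0.02 e at the transition state of the methyl-bearing carbon at substituted carbon path and C6 with a charge of -0.18 e. The other path shows C3 with a charge of -0.01 e at the transition state of the methyl-bearing carbon at unsubstituted carbon path and C6 with a charge of -0.15 e.

What remains is the end of each path and a second look at the barriers. For the two ring products, the reaction energy in electronic energy between the separate, relaxed molecules of the two sides at ωB97M-V/def2-TZVP//B3LYP-D3(BJ)/def2-SVP in the gas phase on the methyl-bearing carbon at unsubstituted carbon path, -76.3 kcal/mol, and that on the methyl-bearing carbon at substituted carbon path, -76.9 kcal/mol, are about the same. As a second look at the barriers, the barrier in electronic energy above the separated molecules at B3LYP-D3(BJ)/def2-SVP in the gas phase on the methyl-bearing carbon at unsubstituted carbon path, 7.2 kcal/mol, and that on the methyl-bearing carbon at substituted carbon path, 6.8 kcal/mol, are about the same.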